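`C[N+:4](C)([O-:9])[CH2:2][C:5]#[C:6]c1ccccc1Cl`

C6-O9 has to be made and C2-N4 has to be broken in `C[N+:4](C)([O-:9])[CH2:2][C:5]#[C:6]c1ccccc1Cl>>C[N:4](C)[O:9][C:6](c1ccccc1Cl)=[C:5]=[CH2:2]`. As drawn, from left to right, this step is a [2,3] shift of propargylamine N-oxides to O-allenyl hydroxylamines.

The reactant is neutral overall and carries two formal charges: N4 bears a positive charge, and O9, joined to it by a single bond, bears a negative one. Besides O9, N4 carries two methyl groups and the methylene carbon C2. C2 is bonded to C5, and C5 is joined by a triple bond to C6. C6 bears an ortho-chlorophenyl group, with the chlorine on the ring carbon next to the one bonded to C6. The product is an allene with C5 at its centre. Its C2 end is a methylene end with two hydrogens, and its C6 end bears the ortho-chlorophenyl group and O9. The new bond C6-O9 links the oxygen to the alkyne carbon that bears the aryl group, and C2-N4 is lost. C5-C2 rises to a double bond, and C6-C5 drops from a triple to a double bond. In the product, O9 is bonded to C6 and to N4, N4 carries the two methyl groups and O9, and neither atom has a formal charge.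

The two levels differ in how the energy is computed, not in the structures: the geometries are those of B3LYP-D3(BJ)/def2-SVP; the energies are electronic, in the gas phase; a reaction energy is the difference between the reactant and the product, each at its lowest located minimum. From B3LYP-D3(BJ)/def2-SVP to B3LYP-D3(BJ)/def2-TZVP this step's reaction energy goes from -14.5 kcal/mol to -9.4 kcal/mol: the reaction energy shifts by +5.1 kcal/mol. Within the class, over 36 counted steps, the median shift is +4.8 kcal/mol, with eight of ten between +4.1 kcal/mol and +6.2 kcal/mol; this step, one of those counted, lies inside that span. With a further step of this class in hand, the reaction energy at B3LYP-D3(BJ)/def2-TZVP is estimated as the one at B3LYP-D3(BJ)/def2-SVP plus 4.8 kcal/mol, with a margin of 1.4 kcal/mol, as far as that span reaches from the median; it is the shift's spread that the margin measures: how near either level comes to the true value is another matter. Worked on this step, -14.5 kcal/mol plus 4.8 kcal/mol makes -9.7 kcal/mol; the calculation at B3LYP-D3(BJ)/def2-TZVP has -9.4 kcal/mol; the difference, 0.3 kcal/mol, is inside the margin; if the 4.8 kcal/mol is left out, the gap comes to 5.1 kcal/mol.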